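Start with the groups on and next to the reacting atoms, as drawn: `C[Si:3](C)(C)[CH2:8][C:4](c1cccc(Cl)c1)=[O:1]>>C[Si:3](C)(C)[O:1][C:4](c1cccc(Cl)c1)=[CH2:8]`. The step drawn here, read from left to right, is a 1,3-shift of a silyl group from carbon to oxygen.

The reactant, `C[Si:3](C)(C)[CH2:8][C:4](=[O:1])c1cccc(Cl)c1`, is a ketone. Its carbonyl carbon, C4, carries O1 through a double bond and has two further neighbours: a chlorophenyl ring and the methylene carbon C8. Note for later: the chlorine stands meta to the ring carbon bonded to C4, two ring bonds away from it, so it is well out of the reacting chain. C8 has two hydrogens and links C4 to the silicon, Si3. Si3 carries three methyl groups, and C8 is its fourth neighbour. So the silicon sits on the carbon next to the carbonyl, and O1 starts with C4 as its one neighbour. The chain from Si3 to O1 runs through C8 and C4.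

Now the changes, bond by bond. Si3-O1 forms. Si3-C8 breaks. C8-C4 rises to a double bond. C4-O1 drops to a single bond. Nothing enters or leaves: the two sides are isomers, and neither carries a formal charge.

What is new in the product, `[CH2:8]=[C:4]([O:1][Si:3](C)(C)C)c1cccc(Cl)c1`, a silyl enol ether: the silicon is on oxygen, O1 links it to C4, and C8 is now a methylene end doubly bonded to C4. Worth remembering: Si3 has four neighbours on both sides and C4 has three. The chlorophenyl ring and the three methyl groups stand unchanged on both sides.

Barriers from the reactant at its lowest located minimum, in electronic energy, in the gas phase, on geometries optimised at B3LYP-D3(BJ)/def2-SVP. This step's barrier reads 30.9 kcal/mol at M06-2X/def2-TZVP and 30.4 kcal/mol at ωB97M-V/def2-TZVP, a move by -0.5 kcal/mol. Among the 83 steps of its class computed alike the median move is -0.6 kcal/mol; between -0.9 kcal/mol and -0.4 kcal/mol lie eight of ten: this step lies inside that span. What to allow for on a next step of this class computed alike: 0.3 kcal/mol around the barrier at M06-2X/def2-TZVP with the class's median added, as in eight of ten or more of these steps. This step's own sum, 30.3 kcal/mol, misses its barrier at ωB97M-V/def2-TZVP by 0.1 kcal/mol: within the allowance; without the median added the miss is 0.5 kcal/mol; this step is itself among the 83 steps counted.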